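I begin with what the forecaster could see: the structures, the bonds that change, the level and the medium. It saw no number of the calculation. I write the drawing down and read it: `C/[N+:6]([CH2-:5])=[CH:3]/[C:2](C)=O.CCOC(=O)[C:8]#[CH:9]>>CCOC(=O)[C:8]1=[CH:9][CH2:5][N:6](C)[C@@H:3]1[C:2](C)=O`. The step drawn here, read from left to right, is a 1,3-dipolar cycloaddition of an azomethine ylide to an alkyne. Partner A is `[CH2-:5]/[N+:6](C)=[CH:3]\[C:2](C)=O`, which bears C2, C3, C5 and N6, and partner B is `[CH:9]#[C:8]C(=O)OCC`, which bears C8 and C9.

I stay with the drawing for now. In partner A, N6 is bonded to both C3 and C5. C3 carries the acetyl group through C2. C5 is a bare methylene end. In partner B, C8 carries the ester group and C9 is the terminal carbon. Two bonds form: C3-C8 and C5-C9. The product holds a five-membered ring.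

The forecaster reasoned that the acetyl group should spread the negative charge at C3 and make that end the less nucleophilic one. It reasoned that the ester group on C8 should polarize the triple bond and make C9 the electrophilic end. It expected C5 to reach toward C9. It expected C5-C9 to be the shorter contact at the transition state, with C3-C8 still stretched out. The forecaster thought that a high-lying dipole and an activated alkyne should give a small frontier gap. It expected the acetyl group and the linear alkyne to temper the reactivity somewhat. It guessed a value for the barrier above the separated molecules. The forecaster reasoned that two new sigma bonds in a stable ring should make the step strongly exothermic. It expected an early transition state, with both forming bonds still long.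

I turn to the calculation and take the geometry bond by bond. The optimised structure has a C3-C8 distance of 2.72 Å at the transition state. The forecast of 2.60 Å for C3-C8 came out 0.12 Å too short, which counts as a hit. The computed geometry also has a C5-C9 distance of 2.23 Å. The forecast of 2.20 Å for C5-C9 came out 0.03 Å too short, which counts as a hit. The product has a C3-C8 distance of 1.51 Å at the product end of the path and a C5-C9 distance of 1.50 Å.

I want one more measure of the saddle point. The charges are IAO charges and the bond orders are of Wiberg's kind, in the IAO basis, at B3LYP-D3(BJ)/def2-SVP. The calculation finds a bond order of 0.12 for C3-C8 at the transition state and a bond order of 0.30 for C5-C9. The bonds inside the partners carry a bond order of 2.55 for C8-C9, a bond order of 1.37 for C5-N6 and a bond order of 1.14 for C3-C2. C3-C8 has covered 11% of the way to its product bond order, and C5-C9 has covered 27% of the way to its product bond order. On average the two forming bonds stand at 19% of their change in bond order. The blind forecast that the transition state would be early holds: the saddle point is early.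

I check the orbitals next. The gap from the HOMO of partner A to the LUMO of partner B at B3LYP-D3(BJ)/def2-SVP, 3.8 eV, is smaller than the gap from the HOMO of partner B to the LUMO of partner A at B3LYP-D3(BJ)/def2-SVP, 6.5 eV.

Then the energies. Energies are given in electronic energy at B3LYP-D3(BJ)/def2-TZVP//B3LYP-D3(BJ)/def2-SVP in the gas phase and a barrier is counted from the separated molecules, unless something else is named. I begin with the whole step, which carries a -67.0 kcal/mol reaction energy in electronic energy between the separate, relaxed molecules of the two sides at B3LYP-D3(BJ)/def2-TZVP//B3LYP-D3(BJ)/def2-SVP in the gas phase. Distortion comes next. The electronic distortion energy of partner A at B3LYP-D3(BJ)/def2-SVP in the gas phase, 7.0 kcal/mol, and that of partner B, 6.0 kcal/mol, are about the same. The same geometry carries an electronic interaction energy of -19.4 kcal/mol between the two distorted partners at the transition state at B3LYP-D3(BJ)/def2-SVP in the gas phase.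

Now the climb. The path holds a 5.3 kcal/mol barrier in electronic energy above the complex of the two partners at B3LYP-D3(BJ)/def2-TZVP//B3LYP-D3(BJ)/def2-SVP in the gas phase. The figure I want last is a -1.5 kcal/mol barrier in electronic energy above the separated molecules at B3LYP-D3(BJ)/def2-TZVP//B3LYP-D3(BJ)/def2-SVP in the gas phase. The blind forecast of 10.0 kcal/mol for the barrier in electronic energy above the separated molecules at B3LYP-D3(BJ)/def2-TZVP//B3LYP-D3(BJ)/def2-SVP in the gas phase came out 11.5 kcal/mol too high. The separated molecules first bind to a complex that lies 6.8 kcal/mol below them; the saddle point lies above that complex and below the separated molecules: hence the minus sign.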